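Bonds to make and break, by atom label, in `C/[CH:5]=[CH:2]/[CH:7]=[CH:1]\[C:4](c1ccco1)=[C:8]=O>>C[C@H:5]1[CH:2]=[CH:7][CH:1]=[C:4](c2ccco2)[C:8]1=O`. As drawn, from left to right, this step is a six-electron ring closure of a dienylketene to a cyclohexa-2,4-dienone. The left side is one open chain of carbons ending in a ketene: C8 is the ketene's central carbon, carrying the oxygen, and C4 is the carbon double-bonded to it. At the other end of the chain stands C5, a vinylic carbon carrying a methyl group and a hydrogen. C4 carries a furan ring, joined through the furan carbon next to the ring oxygen. The drawing has C2 and C4 cis across the C1-C7 double bond, and the methyl group and C7 trans across the C2-C5 double bond. The right side is also one molecule, a six-membered carbocyclic ketone. C8 is its carbonyl carbon. On the product side, C8-C5 forms, closing the ring. C2-C5 drops to a single bond, C1-C7 drops to a single bond and C8-C4 drops to a single bond. C4-C1 rises to a double bond and C7-C2 rises to a double bond. No connection between atoms is lost in the drawing. C5 is a saturated ring carbon on the right side and a stereocentre, drawn with one configuration. Neither side carries a formal charge. Throughout this class one molecule becomes another; the two reaction energies told here are taken between the reactant and the product, each at its lowest located minimum, as the product side's energy less the reactant side's; everything here is at B3LYP-D3(BJ)/def2-SVP in the gas phase, the geometries and harmonic frequencies too; each species counts as an ideal gas at 1 atm, 298.15 K. In electronic energy the reaction energy is -31.6 kcal/mol, in free energy -27.0 kcal/mol: this step's correction comes to +4.6 kcal/mol. This correction is made of +1.2 kcal/mol in zero-point energy and thermal enthalpy and +3.4 kcal/mol in the entropy term. For the 14,077 computed steps of whatever class in which one molecule becomes another, the largest with 26 non-hydrogen atoms, the corrections have their median at 0.0 kcal/mol; -1.7 kcal/mol to +2.8 kcal/mol holds four in five; a step of an unknown class can go by its electronic reaction energy alone, give or take 2.8 kcal/mol. The 127 steps counted for this class have their median correction at +3.4 kcal/mol, and four in five of the corrections lie between +2.6 kcal/mol and +4.3 kcal/mol; this step's own correction lies over that range. Knowing the class sharpens the estimate: add 3.4 kcal/mol to the electronic reaction energy of a further step to reach the one in free energy, margin 0.9 kcal/mol, as far as that range reaches from the median; a margin here is on the correction alone, not on the reaction energy's own accuracy. This step by the coarser rule: -31.6 kcal/mol unchanged, against -27.0 kcal/mol from the calculation, a gap of 4.6 kcal/mol, outside that rule's margin of 2.8 kcal/mol. The class's rule on this step: -31.6 kcal/mol plus 3.4 kcal/mol gives -28.2 kcal/mol, 1.2 kcal/mol from the computed -27.0 kcal/mol, outside the class's margin of 0.9 kcal/mol; here the class's rule comes nearer.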